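Which bonds have to be made and broken in `Clc1ccccc1[C:9]1=[CH:6][CH:1]=[CH:3][CH2:7][S:8]1>>Clc1ccccc1[C:9](/[CH:6]=[CH:1]\[CH:3]=[CH2:7])=[S:8]`? The step drawn here, read from left to right, is a six-electron ring opening of a 2H-thiopyran, in which the bond from sulfur to the saturated ring carbon breaks, to an open-chain thiocarbonyl compound with a cis middle double bond.

Start with the reactant. You have a six-membered ring of S8, C7, C3, C1, C6 and C9, and its two double bonds are C6-C9 and C3-C1. Where is the saturated carbon? It is C7, a methylene carbon joined to S8 and to C3. C6, C1 and C3 each carry one hydrogen. C9 is bonded to S8 and carries a chlorophenyl group, with the chlorine on the ring carbon next to the point of attachment.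

Now the changes, bond by bond. S8-C7 breaks. S8-C9 rises to a double bond, and so do C7-C3 and C1-C6. C3-C1 and C6-C9 each drop to a single bond. What is new in the product? S8 is now a terminal sulfur, bonded to C9 alone, and C7 has become the methylene end of an open chain.

On geometries from B3LYP-D3(BJ)/def2-SVP throughout: electronic energies in the gas phase, with barriers from the reactant at its lowest located minimum. At B3LYP-D3(BJ)/def2-SVP this step's barrier is 26.1 kcal/mol, at B3LYP-D3(BJ)/def2-TZVP 26.3 kcal/mol: a move by +0.2 kcal/mol. Eight of ten of the 290 steps of its class computed alike show a move between +0.1 kcal/mol and +0.7 kcal/mol, with a median of +0.3 kcal/mol: this step lies inside that span. At +0.3 kcal/mol the class's median move adds little, so the allowance matters most; the class's median added to the barrier at B3LYP-D3(BJ)/def2-SVP estimates the barrier at B3LYP-D3(BJ)/def2-TZVP for a next step computed alike, 0.4 kcal/mol being the allowance: of the steps counted, eight of ten or more bear that out. The bare distance between this step's two barriers is 0.2 kcal/mol; with the median added the sum reads 26.4 kcal/mol and misses by 0.1 kcal/mol: within the allowance. This step belongs to the 290 steps counted.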